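How high is the barrier of the step `C[Si](C)(C)[C@@H:7]([CH2:6][CH:5]=[CH2:3])[C:9](F)=[CH2:4]>>C[Si](C)(C)/[CH:7]=[C:9](/F)[CH2:4][CH2:3][CH:5]=[CH2:6]`, and how far does its number differ from level to level on one set of optimised structures?

C3-C4 has to form and C6-C7 has to break. The structures show what these two changes involve. In the reactant, C7 carries the trimethylsilyl group, one hydrogen, C6 and C9. C9 carries the fluorine and is doubly bonded to its methylene end, C4. C6 is a methylene group that links C7 to C5, and C5 is doubly bonded to the other methylene end, C3. The two methylene ends, C3 and C4, are the atoms that meet in the new bond. Two drawn double bonds then shift in the same step: C3-C5 drops to a single bond and C5-C6 rises to a double bond at one end of the chain, while C9-C4 drops to a single bond and C7-C9 rises to a double bond. In the product, the silicon group stands on C7 and the fluorine on C9, across that new double bond.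

The step drawn here, read from left to right, is a Cope rearrangement.

The saddle point and the minima on both sides were optimised at B3LYP-D3(BJ)/def2-SVP in gas phase, and every other level is a single point on those geometries. At the saddle point, the reacting atoms form a ring of six atoms in a boat shape. Three questions are open. What barrier does each level give? What reaction energy does each level give? By how much, and in which direction, does each single point stand apart from the geometry's own level?

Unless something else is named, barriers are counted from the reactant at its lowest located minimum and given in electronic energy, in the gas phase, at B3LYP-D3(BJ)/def2-SVP. On that footing the calculation arrives at a barrier that comes to 37.2 kcal/mol above the reactant at its lowest located minimum, in electronic energy at B3LYP-D3(BJ)/def2-SVP in the gas phase. The single point with the same functional and another basis set yields a barrier that comes to 36.9 kcal/mol above the reactant at its lowest located minimum, in electronic energy at B3LYP-D3(BJ)/6-31G(d)//B3LYP-D3(BJ)/def2-SVP in the gas phase. Keeping that basis set and taking another functional yields a barrier that comes to 42.7 kcal/mol above the reactant at its lowest located minimum, in electronic energy at M06-2X/6-31G(d)//B3LYP-D3(BJ)/def2-SVP in the gas phase. The remaining single point, with a third functional and a third basis set, has a barrier that comes to 37.8 kcal/mol above the reactant at its lowest located minimum, in electronic energy at PBE0-D3(BJ)/def2-TZVP//B3LYP-D3(BJ)/def2-SVP in the gas phase.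

Now the step as a whole, from the reactant to the product, with the levels in the same order. The geometry's own level has a reaction energy that comes to -2.1 kcal/mol between the reactant and the product, each at its lowest located minimum, in electronic energy at B3LYP-D3(BJ)/def2-SVP in the gas phase. The second level has a reaction energy that comes to -2.7 kcal/mol between the reactant and the product, each at its lowest located minimum, in electronic energy at B3LYP-D3(BJ)/6-31G(d)//B3LYP-D3(BJ)/def2-SVP in the gas phase. The third brings a reaction energy that comes to -1.9 kcal/mol between the reactant and the product, each at its lowest located minimum, in electronic energy at M06-2X/6-31G(d)//B3LYP-D3(BJ)/def2-SVP in the gas phase. The fourth brings a reaction energy that comes to -3.1 kcal/mol between the reactant and the product, each at its lowest located minimum, in electronic energy at PBE0-D3(BJ)/def2-TZVP//B3LYP-D3(BJ)/def2-SVP in the gas phase.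

That leaves the barriers set against the geometry's own level, one single point at a time. For the second level, from B3LYP-D3(BJ)/def2-SVP to B3LYP-D3(BJ)/6-31G(d)//B3LYP-D3(BJ)/def2-SVP the barrier, counted from the reactant at its lowest located minimum, moves by 0.3 kcal/mol: the two values count as about the same; both barriers are in electronic energy in the gas phase. For the third, from B3LYP-D3(BJ)/def2-SVP to M06-2X/6-31G(d)//B3LYP-D3(BJ)/def2-SVP the barrier, counted from the reactant at its lowest located minimum, rises by 5.5 kcal/mol; both barriers are in electronic energy in the gas phase. For the fourth, from B3LYP-D3(BJ)/def2-SVP to PBE0-D3(BJ)/def2-TZVP//B3LYP-D3(BJ)/def2-SVP the barrier, counted from the reactant at its lowest located minimum, moves by 0.6 kcal/mol: the two values count as about the same; both barriers are in electronic energy in the gas phase.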